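On seeing `COc1ccc(C[C@]2([OH:8])CCC[C@H]3C(C)(C)[C@@H](O)CC[C@@]32C)cc1.CC(C)[C:5](=O)[n+:7]1ccc(N2CCCC2)cc1.CC(C)[C:3](=O)[O-:4]>>COc1ccc(C[C@]2([O:8][C:5](=O)C(C)C)CCC[C@H]3C(C)(C)[C@@H](O)CC[C@@]32C)cc1.CC(C)[C:3](=O)[OH:4].c1c[n:7]ccc1N1CCCC1`, the forecaster thought that O8 should attack the carbonyl carbon C5 while O4 should remove H8 as a base. The drawing shows an acyl transfer from an acyl pyridinium ion to an alcohol, with a carboxylate taking the proton. As drawn, O8 is the tertiary hydroxyl oxygen of the substrate, N7 is the ring nitrogen of the isobutyryl pyrrolidinopyridinium, and O4 is an oxygen of the isobutyrate. Which bonds must change? O8-C5 forms and H8-O4 forms, while C5-N7 breaks and O8-H8 breaks.

The forecaster was given the structures, the changing bonds, the method and the questions, and no number. The forecaster reasoned that the reactants should lie in the gas phase as a tightly bound ion pair. It expected the approach of the alcohol to C5 to give up part of that electrostatic hold, and it expected the moving proton to neutralise charge, so that the penalty should be moderate. The forecaster thought the acyl pyridinium a very strong electrophile, and it thought the pyrrolidino group should soften it somewhat. It judged the main obstacle to be the surroundings of the two reacting centres, with a tertiary alcohol on a decalin ring and a branched isopropyl group on the acyl carbon. It expected a rise in the barrier over that of a simple alcohol, and it expected the proton transfer to keep that rise in check.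

The forecaster then turned to the proton. It expected a free alkoxide to be a much stronger base than a carboxylate, so that loss of H8 from O8 should stay close to bond formation at C5. It reasoned that bonding to the electrophilic carbon should make the hydroxyl group very acidic, and it reasoned that this should push H8 toward O4. The forecaster pictured H8 between O8 and O4, with the two distances close to equal and H8 slightly nearer O8.

What has to be known to test any of this? The height of the step comes to mind before anything else. A neural network potential named OrbMol v2 provided both energies and geometries. The potential stands in for ωB97M-V/def2-TZVPD. The electronic energies were corrected by a small network taught on related steps at the potential's target DFT level. The scale is gas-phase electronic energy, from the minimum on the reactant side; in that minimum the molecules lie together as a single complex. The calculation finds a barrier that comes to 24.6 kcal/mol. The blind guess of 13.0 kcal/mol for the barrier was 11.6 kcal/mol too low. And the step as a whole? Next comes a reaction energy of -9.3 kcal/mol from one end of the path to the other, with the products still together as one complex. The barrier starts from a single arrangement and conformer of the partners, and a lower one is not ruled out.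

Now the state of each bond at the transition state. The bond orders are Wiberg's, from GFN2-xTB. What stands at C5? For the forming bond the computed structures have O8-C5 measuring 1.35 Å in the path's last minimum and an O8-C5 distance of 1.90 Å at the saddle. Beside that distance stands O8-C5 with a bond order of 0.42. For the breaking bond they have C5-N7 measuring 1.45 Å at the start of the path and a C5-N7 distance of 1.55 Å in the transition state. Beside that distance stands C5-N7 with a bond order of 0.80. On the isobutyrate side there is C3-O4 with a bond order of 1.26.

Then the proton. How much of O8-H8 remains? Here the computation gives O8-H8 with a bond order of 0.24. The two computed distances for this bond are an O8-H8 distance of 0.99 Å at the start of the path and an O8-H8 distance of 1.36 Å at the transition state. The forecast of 1.18 Å for O8-H8 turned out 0.18 Å too short. And what joins H8 to the other oxygen? The saddle point carries H8-O4 with a bond order of 0.58. The computed distances here are an H8-O4 distance of 0.98 Å at the path's product end and an H8-O4 distance of 1.10 Å at the saddle. The forecast of 1.24 Å for H8-O4 proved 0.14 Å too long. Electronic energies include no zero-point energy, while a hydrogen moves in this step. The path ends with the pyridine off the carbon, and a shallow adduct in between cannot be ruled out at the reference level.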